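In the reaction `CS/[CH:2]=[CH:8]/[CH:4]=[CH2:9].CCC[CH:7]=[O:6]>>CCC[C@H:7]1[CH2:9][CH:4]=[CH:8][C@H:2](SC)[O:6]1`, a methylthio group sits on C2, one end of the chain of four carbons C2, C8, C4 and C9. The inner carbons C8 and C4 carry one hydrogen each, and the other end, C9, is a methylene carbon with no group on it. The partner is the aldehyde `CCC[CH:7]=[O:6]`, whose carbonyl carbon C7 bears the propyl group and one hydrogen, and whose oxygen O6 bears nothing else. The reacting atoms are therefore C2, C8, C4 and C9 of the chain, together with C7 and O6 of the aldehyde.

All five members of the series share this aldehyde, this chain and these two new bonds. C9-C7 forms and C2-O6 forms, so the reacting atoms make up a ring of six atoms. The methylthio member ends as `CCC[C@H:7]1[CH2:9][CH:4]=[CH:8][C@H:2](SC)[O:6]1`. Across the ring, C4-C8 rises to a double bond, C9-C4 drops to a single bond, C8-C2 drops to a single bond and C7-O6 drops to a single bond. In every product O6 stands between two ring carbons: C2 with the varied group, and C7 with the propyl group.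

The difference between the members lies in one place only. The varied group stands directly on C2, the carbon that takes up O6, and three bonds along the chain from C9, where the other new bond closes. The atom through which the group is attached divides the members into two sets. In `[CH2:9]=[CH:4]/[CH:8]=[CH:2]/SC` and `[CH2:9]=[CH:4]/[CH:8]=[CH:2]/F` a heteroatom is bonded to C2: sulfur in the methylthio member, fluorine in the fluoro member. Their products therefore have C2 joined to two heteroatoms, O6 and the atom of the group. In `[CH2:9]=[CH:4]/[CH:8]=[CH:2]/COC`, `[CH2:9]=[CH:4]/[CH:8]=[CH:2]/C(C)=O` and `[CH2:9]=[CH:4]/[CH:8]=[CH:2]/C` a carbon is bonded to C2: a methylene carbon that carries an oxygen in the methoxymethyl member, a carbonyl carbon in the acetyl member and the carbon of the methyl group in the methyl member. Their products have C2 joined to O6 and to that carbon. The acetyl member alone brings a second carbonyl group into the molecule, right beside C2. Its transition state is s-cis: the non-reacting carbonyl group on C2 has its oxygen on the same side of its bond to C2 as the double bond C8-C2.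

Two questions are open. How high is the barrier for each group on C2? And what changes from member to member along with that barrier?

For the energies that now enter, unless something else is named, barriers are counted from the separated molecules and given in electronic energy, in the gas phase, at ωB97M-V/def2-TZVP//B3LYP-D3(BJ)/def2-SVP. Each member's transition state is the exo one; the endo paths are not compared here. The two members with a heteroatom on C2 come as a pair: the barrier in electronic energy above the separated molecules at ωB97M-V/def2-TZVP//B3LYP-D3(BJ)/def2-SVP in the gas phase for the methylthio member, 23.5 kcal/mol, and that for the fluoro member, 24.4 kcal/mol, are about the same. Among the groups bonded through carbon, the barrier in electronic energy above the separated molecules at ωB97M-V/def2-TZVP//B3LYP-D3(BJ)/def2-SVP in the gas phase for the acetyl member, 28.1 kcal/mol, is higher than that for the methyl member, 24.8 kcal/mol. The third of these groups completes the series, with a 23.6 kcal/mol barrier in electronic energy above the separated molecules at ωB97M-V/def2-TZVP//B3LYP-D3(BJ)/def2-SVP in the gas phase for the methoxymethyl member. Over all five members the calculation finds a range of 4.6 kcal/mol between the lowest and the highest value of the barrier in electronic energy above the separated molecules at ωB97M-V/def2-TZVP//B3LYP-D3(BJ)/def2-SVP in the gas phase in the series.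

The next place to look is the transition state itself, where the two new bonds are still incomplete. Charges are IAO charges and bond orders are Wiberg bond orders in the IAO basis, at B3LYP-D3(BJ)/def2-SVP. C9-C7 joins two carbons remote from the varied group, while C2-O6 joins an oxygen to the carbon that bears it. Which of the two has come further in the methylthio member, with sulfur on C2? In that structure, C9-C7 has covered 53% of the way to its product bond order at the transition state of the methylthio member, and C2-O6 has covered 26% of the way to its product bond order. Put as a verdict, at the transition state of the methylthio member, C9-C7 is further along than C2-O6, and the transition state of the methylthio member is early. The same question now goes to the acetyl member, with a carbonyl carbon on C2. C9-C7 has covered 51% of the way to its product bond order at the transition state of the acetyl member, and C2-O6 has covered 33% of the way to its product bond order. Here too, at the transition state of the acetyl member, C9-C7 is further along than C2-O6, and the transition state of the acetyl member is central. Among the other three, the transition state of the fluoro member is early, the transition state of the methoxymethyl member is central, and the transition state of the methyl member is central.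

Now one quantity at a time, beginning with the distance across the carbon-carbon bond that is forming. In rising order of the length of C9-C7 at the transition state: the methylthio member, 1.94 Å; the acetyl member, 1.98 Å; the methoxymethyl member, 2.03 Å, and the methyl member, 2.04 Å, about the same; the fluoro member, 2.08 Å. Does the C9-C7 distance at the transition state go along with the barrier?

Among the five members, in three of the five pairs that differ in both, the lower barrier in electronic energy above the separated molecules at ωB97M-V/def2-TZVP//B3LYP-D3(BJ)/def2-SVP in the gas phase goes with the longer C9-C7 distance at the transition state, in the other two with the shorter: the two do not go one way together; in one further pair the barrier differs though that distance does not.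

The other new bond, C2-O6, comes next. In rising order of the length of C2-O6 at the transition state: the fluoro member, 2.03 Å; the methyl member, 2.07 Å, and the acetyl member, 2.09 Å, and the methoxymethyl member, 2.09 Å, about the same; the methylthio member, 2.18 Å.

C2 carries the varied group, and its charge at the transition state is the next quantity to read. In rising order of the charge on C2 at the transition state: the methylthio member, -0.14 e; the acetyl member, -0.05 e; the methoxymethyl member, 0.01 e; the methyl member, 0.04 e; the fluoro member, 0.30 e. Does the charge on C2 go along with the barrier?

Among the five members, in three of the six pairs that differ in both, the lower barrier in electronic energy above the separated molecules at ωB97M-V/def2-TZVP//B3LYP-D3(BJ)/def2-SVP in the gas phase goes with the more negative charge on C2 at the transition state, in the other three with the more positive: the two do not go one way together.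

O6, at the other end of the new bond to C2, comes next. In rising order of the charge on O6 at the transition state: the methylthio member, -0.51 e; the methoxymethyl member, -0.48 e, and the acetyl member, -0.47 e, and the methyl member, -0.47 e, and the fluoro member, -0.46 e, about the same.

Last comes the energy of the whole reaction, from the two separate molecules to the finished ring. In rising order of the reaction energy in electronic energy between the separate, relaxed molecules of the two sides at ωB97M-V/def2-TZVP//B3LYP-D3(BJ)/def2-SVP in the gas phase: the fluoro member, -36.2 kcal/mol; the methylthio member, -29.7 kcal/mol; the methoxymethyl member, -27.6 kcal/mol, and the methyl member, -27.0 kcal/mol, about the same; the acetyl member, -24.3 kcal/mol. Does the reaction energy go along with the barrier here?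

Among the five members, in every pair that differs in both, the lower barrier in electronic energy above the separated molecules at ωB97M-V/def2-TZVP//B3LYP-D3(BJ)/def2-SVP in the gas phase goes with the lower reaction energy between the separate, relaxed molecules of the two sides; in one further pair the barrier differs though the reaction energy does not.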